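In the step `CS[C:5](=[S:7])[O:9][C@@H:1](CC(C)C)[CH3:6]>>CS[C:5]([SH:7])=[O:9].CC(C)C[CH:1]=[CH2:6]`, which bonds are new on the product side, which are gone, and what sits at the reacting atoms? The ring of atoms in which the bonds change has six members: C1, O9, C5, S7, H6 and C6. The step drawn here, read from left to right, is a Chugaev elimination. The reactant `CS[C:5](=[S:7])[O:9][C@H:1]([CH3:6])CC(C)C` is a xanthate ester: the thiocarbonyl sulfur S7 is double-bonded to C5, and the ester oxygen O9 joins C5 to the secondary carbon C1. C5 also carries a methylthio group. C1 is a stereocentre bearing an isobutyl group, and C6 is the methyl carbon attached to it, with H6 among its hydrogens. The product side holds two molecules. The first, `CS[C:5](=[O:9])[SH:7]`, is a dithiocarbonate in which C5 keeps the methylthio group and S7 ends as a thiol sulfur carrying the former H6. The second, `[CH2:6]=[CH:1]CC(C)C`, is a terminal alkene with C6 as its methylene end and the isobutyl group on C1, which is no longer a stereocentre. On the product side, H6-S7 is the new bond, while H6-C6 and C1-O9 are gone. C6-C1 rises to a double bond, O9-C5 rises to a double bond, and C5-S7 drops to a single bond. Geometries, harmonic frequencies and energies are all computed at B3LYP-D3(BJ)/def2-SVP in the gas phase; both reaction energies are differences between the separate, relaxed molecules of the two sides, product side less reactant side; throughout this class one molecule becomes two. A correction of -4.9 kcal/mol leads from this step's reaction energy of 18.8 kcal/mol in electronic energy to 13.9 kcal/mol with zero-point energy. The correction is a change in zero-point energy, the energy that every vibration keeps even at absolute zero: where one molecule splits, some of its vibrations turn into translation and rotation of the two parts, which takes from the product side's zero-point energy. Taking every class together, over 8,144 computed steps in which one molecule becomes two, none larger than 24 non-hydrogen atoms, the middle one of the corrections is -3.8 kcal/mol; four in five stay between -5.0 kcal/mol and -2.4 kcal/mol; for a step whose class is not counted, that gives: electronic reaction energy less 3.8 kcal/mol, margin 1.4 kcal/mol. Among 152 counted steps of this class the median correction is -5.0 kcal/mol; -5.5 kcal/mol to -4.5 kcal/mol holds four in five; this step lies inside that range. To estimate the reaction energy with zero-point energy of a further step of this class, take 5.0 kcal/mol off its electronic reaction energy and allow 0.5 kcal/mol, that range's farthest reach from its median; neither margin says how accurate a reaction energy is at this level: each measures the spread of the correction. For this step the coarser estimate is 15.0 kcal/mol, the computed value 13.9 kcal/mol: 1.1 kcal/mol away, inside the coarser rule's margin of 1.4 kcal/mol. The class's rule, worked likewise: 18.8 kcal/mol less 5.0 kcal/mol gives 13.8 kcal/mol, 0.1 kcal/mol from the computed 13.9 kcal/mol, inside the class's margin of 0.5 kcal/mol; the nearer estimate is the class's.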